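Look with me at this reaction: `COC(=O)c1ccc(-c2ccc[c:7]([N:1]=[N+:5]=[N-:9])[n:3]2)cc1>>COC(=O)c1ccc(-c2ccc[c:7]3[n:1][n:5][n:9][n:3]23)cc1`. The step drawn here, read from left to right, is an azide-tetrazole ring closure.

Which bonds have to be made and broken? One new bond is made: N3-N9 forms, joining the ring nitrogen N3 to the end nitrogen N9 of the azide group. And which bond is broken? As drawn, no atom loses a neighbour, and every other connection on the left-hand side is still there on the right. The other changes lie in bonds that stay in place. C7-N1 is a single bond on the left, and it gains double-bond character as a member of the new ring. N1-N5 and N5-N9 are drawn as double bonds on the left, and on the right they are bonds of that ring.

What is the reactant, then? You have a pyridine ring with an azide group on one of the carbons next to its nitrogen. Walk along that chain for yourself: C7 carries N1, N1 is bonded to N5, and N5 is bonded to N9. In the drawing, N5 has a formal plus charge and N9 a formal minus charge. N3 has two neighbours in the ring, and one of them is C7.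

And the product? It has a five-membered ring of four nitrogens and one carbon, fused to the six-membered ring through a shared carbon-nitrogen bond. No formal charge is drawn on it. The shared atoms are C7 and N3, and N3 now has three neighbours, with N9 as the new one.

What else does this step bear at its reacting atoms? C7 has the azide nitrogen N1 on it, and its remaining ring neighbour is a carbon that bears hydrogen. On the far side of N3 stands the ring carbon that carries an aryl group, a benzene ring. That benzene ring has a methyl ester group at the para position. The ester group stays as it is on both sides of the arrow, and so does the bond between the two rings.

Counted from the minimum at the reactant end of the path, the energies are electronic, at B3LYP-D3(BJ)/def2-SVP in the gas phase; how far a bond has come is measured by the share made of its change in Wiberg bond order from end to end of the path. The barrier comes to 20.9 kcal/mol, the reaction energy to +3.4 kcal/mol. The saddle point has N3-N9 at 1.97 Å (bond order 0.47). The forming bond has come 39% of its way at the saddle point; the 382 steps of its class computed alike show a median of 36%, eight of ten between 23% and 39%: this step lies at the upper edge of that span, within a point of its end. Of these steps the half with a reaction energy of +0.9 kcal/mol or under has its saddle points at a median of 25%, the other half at 38%: in this class the bonds have come less far at the saddle points of the steps with the lower reaction energies; this step is of the half with the higher reaction energies. Beside two other classes computed alike, from the most downhill on, each with its median reaction energy and the median of how far the bonds have come at its saddle points: 166 steps of the kind a 1,3-dipolar cycloaddition of a nitrile ylide to an alkene: -61.9 kcal/mol, 23%; 45 steps of the kind a 1,3-dipolar cycloaddition of an azimine to an alkene: -26.9 kcal/mol, 39%; this step's own class, 382 steps: +0.9 kcal/mol, 36%. In this step's class the bonds have come within 13 points of the class's median in eight of ten or more of the steps: so much to allow for on a next step of the class; less far the lower that next step's reaction energy. B3LYP-D3(BJ)/def2-SVP puts this step's reaction energy too high: on the same geometries ωB97M-V/def2-TZVP gives -2.6 kcal/mol. In electronic energy the step is therefore downhill, not uphill. At ωB97M-V/def2-TZVP the median reaction energy for this step's class would be about -5 kcal/mol in place of +0.9 kcal/mol, so over half of the steps counted for it are downhill, not uphill. At ωB97M-V/def2-TZVP the median reaction energy for the 1,3-dipolar cycloaddition of a nitrile ylide to an alkene would be about -70 kcal/mol in place of -61.9 kcal/mol.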